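Look with me at what sits on the reacting atoms in `C[C:1](=[S:2])[O:6][c:4]1ccccc1C1CCC1>>C[C:1]([S:2][c:4]1ccccc1C1CCC1)=[O:6]`. As drawn, from left to right, this step is a 1,3 shift of an aryl group from oxygen to sulfur in O-aryl thiono compounds. What do you find on the left? You have one neutral molecule: C1 carries a methyl group, a double bond to S2 and a single bond to O6. O6 in turn is bonded to C4, a carbon of a benzene ring. And what stands next to C4? The neighbouring ring carbon bears a cyclobutyl group, a saturated ring of four carbons. Now take the right-hand side, again one neutral molecule. It is a thioester: C1 is a carbonyl carbon with O6 as its oxygen, and S2 links C1 to the benzene ring at C4. Which bonds are new, and which are gone? Read the two drawings and you find C4-S2 as the new bond, while C4-O6 is lost. C4 passes from O6 to S2. What happens at C1? There, O6-C1 rises to a double bond and C1-S2 drops to a single bond. Reaction energies are differences between the reactant and the product, each at its lowest located minimum; all energies are electronic energies in the gas phase; one set of geometries, optimised at B3LYP-D3(BJ)/def2-SVP, serves both levels. This step's reaction energy reads -9.9 kcal/mol at M06-2X/def2-TZVP and -11.1 kcal/mol at ωB97M-V/def2-TZVP; the shift is -1.2 kcal/mol. For this class (253 counted steps), the median shift is -1.2 kcal/mol, with eight of ten between -1.5 kcal/mol and -1.1 kcal/mol; among those counted, this step lies inside that span. Given a further step of the class, take 1.2 kcal/mol off the value at M06-2X/def2-TZVP, and the result estimates that step's reaction energy at ωB97M-V/def2-TZVP, with a margin of 0.3 kcal/mol, as far as that span reaches from the median; the margin tells how well the one level can stand in for the other in this class, not how accurate either is. Worked on this step, -9.9 kcal/mol less 1.2 kcal/mol makes -11.1 kcal/mol: the value at ωB97M-V/def2-TZVP, to the tenth; if the 1.2 kcal/mol is left out, the gap comes to 1.2 kcal/mol.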